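What does the step `[H]/N=[CH:2]\[CH:5]=C.N[NH:7]O>>C=[CH2:5].[H]/N=[CH:2]\[N:7](N)O` ask of its bonds, and how far apart do two kinds of calculation put its barrier?

H7-C5 and N7-C2 have to be made, and N7-H7 and C2-C5 have to be broken. A carbon-hydrogen bond forms, a carbon-nitrogen bond forms, a carbon-carbon bond breaks and a hydrogen-nitrogen bond breaks: this step and the other members of its class, steps that start from two molecules, taken from a public data set and computed anew, share this pattern of bonds. For the class it counts which bonds change and which of them share an atom, nothing else in the molecules; no member has more than 10 non-hydrogen atoms.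

Take the two molecules in turn. One of them, `[H]/N=[CH:2]\[CH:5]=C`, is an open chain of four heavy atoms: a terminal nitrogen bearing one hydrogen is double-bonded to C2, C2 is joined by a single bond to C5, and C5 is double-bonded to a methylene end. C2 and C5 each carry one hydrogen as well. The other, `N[NH:7]O`, is a hydrazine with a hydroxyl group on one nitrogen: N7 bears an amino group, that hydroxyl group and H7. H7 passes from N7 to C5, and N7 takes the place of C5 on C2. At the saddle point H7, N7, C2 and C5 form a ring of four atoms. Two molecules come out. One is ethene, `C=[CH2:5]`, with H7 new on C5. The other is `[H]/N=[CH:2]\[N:7](N)O`, where the new N7-C2 bond gives C2 a nitrogen neighbour that bears the amino and hydroxyl groups and no hydrogen.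

Geometries from B3LYP-D3(BJ)/def2-SVP; on them electronic energies in the gas phase, barriers from the separated molecules. This step's barrier is 78.7 kcal/mol at B3LYP/def2-SVP and 73.5 kcal/mol at B3LYP-D3(BJ)/def2-SVP: it moves by -5.2 kcal/mol. Eight of ten of the 90 steps of its class computed alike show a move between -7.7 kcal/mol and -4.5 kcal/mol, with a median of -6.2 kcal/mol: this step lies inside that span. With the median of the class added, the barrier at B3LYP/def2-SVP met the one at B3LYP-D3(BJ)/def2-SVP within 1.7 kcal/mol in eight of ten or more of the counted steps; the same sum and allowance serve for a next step computed alike. Left as it stands, this step's 78.7 kcal/mol at B3LYP/def2-SVP lies 5.2 kcal/mol from its barrier at B3LYP-D3(BJ)/def2-SVP; the class's median added gives a sum of 72.5 kcal/mol, 1.0 kcal/mol away: within the allowance. This step is one of the 90 steps counted.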